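What could the forecaster see, and what not? It saw the structures, the bonds that change, the level and the medium; it saw no number of the calculation. The step as drawn is `[CH:8]#[N+:2][NH-:9].C[C:5]#[C:7]c1ccccc1Cl>>C[c:5]1[nH:9][n:2][cH:8][c:7]1-c1ccccc1Cl`. The step drawn here, read from left to right, is a 1,3-dipolar cycloaddition of a nitrile imine to an alkyne. Partner A is `[CH:8]#[N+:2][NH-:9]`, which bears N2, C8 and N9, and partner B is `C[C:5]#[C:7]c1ccccc1Cl`, which bears C5 and C7. Read off the drawing, C8 and N9 stand at the two ends of partner A with N2 between them, C5 carries the methyl group, and C7 carries the ortho-chlorophenyl group. C8-C7 and N9-C5 form, and a ring of five atoms closes.

What has to be known first is the height of the barrier, and before any calculation only reasoning is available. The forecaster reasoned that partner A would be a reactive species with no stabilizing substituents. It reasoned that the internal triple bond of partner B should work against the step, and it expected the ortho-chlorophenyl group on C7 to add to that cost as C8 approached. The forecaster argued that going from the complex to a tightly organized cyclic transition state should cost free energy through lost entropy. The forecaster guessed one figure for the barrier above the complex.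

Next comes the shape of the saddle point. The forecaster reasoned that the step should be strongly exergonic because two pi bonds would be traded for two sigma bonds and a new ring would appear. It concluded that the transition state should be early, with both forming bonds still long. The forecaster expected C8-C7 to be the shorter of the two, but it judged that the ortho-chlorophenyl group should keep that bond from being very short.

What does the calculation say, and on what terms? Unless something else is named, an energy here is a free energy (low modes after Grimme, 1 atm) at B3LYP-D3(BJ)/def2-TZVP on geometries from B3LYP-D3(BJ)/def2-SVP in the gas phase and a barrier is counted from the complex of the two partners. How much does the barrier depend on the method? Level after level on the same structures (the saddle point and the minima on both sides, from B3LYP-D3(BJ)/def2-SVP), the barrier in free energy (low modes after Grimme, 1 atm) above the complex of the two partners in the gas phase reads 17.3 kcal/mol at B3LYP-D3(BJ)/def2-SVP, 16.8 kcal/mol at B3LYP/6-31G(d), 18.7 kcal/mol at ωB97X-D/def2-SVP, 19.2 kcal/mol at ωB97X-D/def2-TZVP and 17.2 kcal/mol at B3LYP-D3(BJ)/def2-TZVP. The blind forecast of 17.0 kcal/mol for the barrier in free energy (low modes after Grimme, 1 atm) above the complex of the two partners at B3LYP-D3(BJ)/def2-TZVP//B3LYP-D3(BJ)/def2-SVP in the gas phase lies 0.2 kcal/mol under the calculated value and counts as a hit. What lies between the two ends of the path in energy? The calculation has a reaction energy of -83.9 kcal/mol between the minima at the two ends of the path, in free energy (low modes after Grimme, 1 atm) at B3LYP-D3(BJ)/def2-TZVP//B3LYP-D3(BJ)/def2-SVP in the gas phase. Does anything interrupt the path? The path runs in one stage.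

Now the geometry, which can be checked bond by bond. The optimised saddle point has C8-C7 measuring 2.34 Å at the transition state. The forecast of 2.22 Å for C8-C7 is 0.12 Å shorter than the calculated value and counts as a hit. On the nitrogen side the structure shows N9-C5 measuring 2.35 Å. The forecast of 2.32 Å for N9-C5 is 0.03 Å shorter than the calculated value and counts as a hit. How much distance is still to be covered? The closed ring has C8-C7 measuring 1.43 Å at the product end of the path and N9-C5 measuring 1.36 Å.

Lengths say where the atoms stand; what of the electrons? By bond order is meant the Wiberg bond order in the IAO basis, by charge the IAO charge, at B3LYP-D3(BJ)/def2-SVP. Which way does charge move? The frontier orbitals come with a gap of 5.4 eV from the HOMO of partner A to the LUMO of partner B at B3LYP-D3(BJ)/def2-SVP and a gap of 5.6 eV from the HOMO of partner B to the LUMO of partner A at B3LYP-D3(BJ)/def2-SVP. Partner A has given up 0.06 e of charge at the transition state, and partner B has taken up 0.06 e of charge at the transition state.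

How far, finally, have the new bonds come? The bond order of C8-C7 at the transition state, 0.22, and that of N9-C5, 0.22, are about the same. N9-C5 and C8-C7 are about equally far along at the transition state, with a synchronicity of 0.99 at the transition state. The two forming bonds have made 17% of their change in bond order on average at the transition state. The blind forecast that the transition state would be early holds: the saddle point is early.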